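`Fc1cc(F)cc([C:2]#[N+:3][CH2-:5])c1.C1CC[C:1](=[O:8])C1`

One position varies in this series: the group on C2. Four groups are tried there, 3,5-difluorophenyl, pentafluorophenyl, 4-bromophenyl and 2-fluorophenyl, and the reaction partner is the same ketone throughout, `O=C1CCCC1`. The reaction of the 3,5-difluorophenyl member, with labels on the reacting atoms, is drawn as `Fc1cc(F)cc([C:2]#[N+:3][CH2-:5])c1.C1CC[C:1](=[O:8])C1>>Fc1cc(F)cc([C:2]2=[N:3][CH2:5][O:8][C:1]23CCCC3)c1`. The other three members start from `[CH2-][N+]#Cc1c(F)c(F)c(F)c(F)c1F`, `[CH2-][N+]#Cc1ccc(Br)cc1` and `[CH2-][N+]#Cc1ccccc1F`, each with the same ketone.

All four share one chain of three atoms. C2 carries the phenyl ring and is triple-bonded to N3, and N3 is bonded to the methylene end, C5. As drawn, N3 bears a positive formal charge and C5 a negative one. The ketone is a five-membered carbocycle. Its carbonyl carbon is C1 and its oxygen is O8. Two bonds form, C2-C1 and C5-O8, so the two ends of the chain add across the carbonyl group, and C1-O8 drops to a single bond while C2-N3 drops to a double bond. The product of the 3,5-difluorophenyl member, `Fc1cc(F)cc(C2=NCOC23CCCC3)c1`, has a new five-membered ring with one nitrogen and one oxygen in it, and this ring shares a single carbon with the carbocycle of the ketone. The other three products are built the same way.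

The reacting atoms carry the same labels in every member, and the differences all lie on the phenyl ring bound to C2. By element, three members carry fluorine and one carries bromine. By place, the members fall into two pairs. In pentafluorophenyl and 2-fluorophenyl, fluorine stands on a ring carbon next to the one bound to C2: on both such carbons in the first, on one of them in the second. In 3,5-difluorophenyl and 4-bromophenyl, both of those ring carbons bear hydrogen. There the halogens stand at the two meta carbons and at the para carbon, in that order. Pentafluorophenyl has fluorine on all five free ring carbons.

This leaves several questions open. How high is the barrier to this addition, and how much does it move with the group on C2? Does the reaction energy change from member to member along with it? How far apart are the reacting atoms at the transition state, and which of the two new bonds has come further there? Does the group leave a mark on the charges of the reacting atoms?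

The setting, unless another is named: electronic energy, ωB97M-V/def2-TZVP//B3LYP-D3(BJ)/def2-SVP, the gas phase, with a barrier measured from the separated molecules. For the addition to the ketone, in rising order of the barrier in electronic energy above the separated molecules at ωB97M-V/def2-TZVP//B3LYP-D3(BJ)/def2-SVP in the gas phase: the 3,5-difluorophenyl member, 6.4 kcal/mol, and the pentafluorophenyl member, 6.5 kcal/mol, and the 4-bromophenyl member, 6.6 kcal/mol, and the 2-fluorophenyl member, 6.9 kcal/mol, about the same. The spread of these values comes out as a range of 0.5 kcal/mol between the lowest and the highest value of the barrier in electronic energy above the separated molecules at ωB97M-V/def2-TZVP//B3LYP-D3(BJ)/def2-SVP in the gas phase in the series.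

Now the reaction energy, taken one member at a time. Closing the ring comes with a reaction energy of -58.3 kcal/mol in electronic energy between the separate, relaxed molecules of the two sides at ωB97M-V/def2-TZVP//B3LYP-D3(BJ)/def2-SVP in the gas phase for the 3,5-difluorophenyl member. Beside it stands a reaction energy of -56.1 kcal/mol in electronic energy between the separate, relaxed molecules of the two sides at ωB97M-V/def2-TZVP//B3LYP-D3(BJ)/def2-SVP in the gas phase for the pentafluorophenyl member. Then comes a reaction energy of -57.8 kcal/mol in electronic energy between the separate, relaxed molecules of the two sides at ωB97M-V/def2-TZVP//B3LYP-D3(BJ)/def2-SVP in the gas phase for the 4-bromophenyl member. For the remaining group the calculation has a reaction energy of -56.9 kcal/mol in electronic energy between the separate, relaxed molecules of the two sides at ωB97M-V/def2-TZVP//B3LYP-D3(BJ)/def2-SVP in the gas phase for the 2-fluorophenyl member.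

What about the geometry of the saddle point, taken pair by pair as the drawings group the members? The pair with hydrogen on both ring carbons next to the one bound to C2 shows 2.15 Å for C2-C1 and 2.23 Å for C5-O8 at the transition state of the 3,5-difluorophenyl member, and 2.17 Å for C2-C1 and 2.22 Å for C5-O8 at the transition state of the 4-bromophenyl member. The pair with fluorine on such a ring carbon shows 2.15 Å for C2-C1 and 2.24 Å for C5-O8 at the transition state of the pentafluorophenyl member, and 2.12 Å for C2-C1 and 2.27 Å for C5-O8 at the transition state of the 2-fluorophenyl member.

Distances alone leave open how much of each new bond exists at that point, and for this the bond orders come in. By bond order is meant the Wiberg bond order in the IAO basis, by charge the IAO charge, at B3LYP-D3(BJ)/def2-SVP. On the position of the saddle point along the path, the transition state is early in all four members. Which of the new bonds has come further? C2-C1 stands at 38% of its change in bond order at the transition state of the 2-fluorophenyl member, and C5-O8 stands at 22% of its change in bond order. In the words of the calculation's comparison, at the transition state of the 2-fluorophenyl member, C2-C1 is further along than C5-O8. C2-C1 stands at 38% of its change in bond order at the transition state of the 4-bromophenyl member, and C5-O8 stands at 23% of its change in bond order. The same comparison reads here that C2-C1 is further along than C5-O8 at the transition state of the 4-bromophenyl member. For the two fluorinated members still open, C2-C1 stands at 38% of its change in bond order at the transition state of the 3,5-difluorophenyl member, and C5-O8 stands at 23% of its change in bond order. Then C2-C1 stands at 36% of its change in bond order at the transition state of the pentafluorophenyl member, and C5-O8 stands at 22% of its change in bond order.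

The last question concerns the charges, with the members set side by side. C2 bears the varied group, and the calculation assigns a charge of 0.05 e on C2 at the transition state of the 3,5-difluorophenyl member, a charge of 0.06 e on C2 at the transition state of the pentafluorophenyl member and a charge of 0.03 e on C2 at the transition state of the 4-bromophenyl member. The remaining group brings a charge of 0.07 e on C2 at the transition state of the 2-fluorophenyl member. On the ketone side the atom to read is the oxygen, O8, with a charge of -0.49 e on O8 at the transition state of the 3,5-difluorophenyl member, a charge of -0.48 e on O8 at the transition state of the pentafluorophenyl member and a charge of -0.49 e on O8 at the transition state of the 4-bromophenyl member. The set is completed by a charge of -0.49 e on O8 at the transition state of the 2-fluorophenyl member.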